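`C[C:7]([CH3:4])=[CH:2]/[CH:5]=[N:1]/c1cccc(C#N)c1>>C[C:7](=[CH2:4])/[CH:2]=[CH:5]\[NH:1]c1cccc(C#N)c1`

`C[C:7]([CH3:4])=[CH:2]/[CH:5]=[N:1]/C1CC1>>C[C:7](=[CH2:4])/[CH:2]=[CH:5]\[NH:1]C1CC1`

The two reactions shown share their class: either one, taken from left to right as drawn, is a [1,5] sigmatropic shift of hydrogen from a methyl group, cis to the imine carbon and facing the lone pair of nitrogen, to the nitrogen of a 1-azadiene, giving a dienamine.

The 3-cyanophenyl member and the cyclopropyl member share one chain of reacting atoms, N1, C5, C2, C7 and C4, and the hydrogen H4. On the left-hand side of each stands an azadiene in which C7 carries the methyl carbon C4, and C4 holds H4. On the right-hand side of each stands a dienamine with the former H4 on N1. The H4-N1 bond is new on the right-hand side, and the H4-C4 bond is gone. C4-C7 rises to a double bond, and C2-C5 rises to a double bond. C7-C2 drops to a single bond, and C5-N1 drops to a single bond. The one changed group is the substituent on N1: the 3-cyanophenyl member carries a 3-cyanophenyl group there, the cyclopropyl member a cyclopropyl group. On both sides of each reaction, that group sits directly on N1, an atom whose bonds change. The cyclopropyl group is a ring of three carbon atoms, attached through one of them. In the 3-cyanophenyl group, the cyano group stands meta to the point of attachment, further off from the changing bonds.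

Either member's reaction energy is a difference between the reactant and the product, each at its lowest located minimum: right-hand side less left-hand side; a difference of 1.0 kcal/mol or less is too close to call; above that, the lower reaction energy is the more negative or less positive one; only the medium changes; the reaction energies stay electronic and at B3LYP-D3(BJ)/def2-SVP; the same structures, those optimised in the gas phase, are used in both media.

In the gas phase the 3-cyanophenyl member shows a reaction energy of 1.9 kcal/mol, the cyclopropyl member one of 6.0 kcal/mol: a difference of 4.1 kcal/mol, and the 3-cyanophenyl member lies lower.

In a conductor-like polarizable continuum model of acetonitrile the reaction energy of the 3-cyanophenyl member is 0.7 kcal/mol and that of the cyclopropyl member 6.7 kcal/mol, so that the 3-cyanophenyl member lies 6.0 kcal/mol lower.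

The difference, the cyclopropyl member's reaction energy less the 3-cyanophenyl member's, is itself a reaction energy: that of a formal exchange, the cyclopropyl member's reaction run forwards and the 3-cyanophenyl member's run backwards.

As the medium changes, the 3-cyanophenyl member's reaction energy shifts by -1.2 kcal/mol, the cyclopropyl member's by +0.7 kcal/mol; with its sign, the difference is +4.1 kcal/mol before and +6.0 kcal/mol after the change, 1.9 kcal/mol apart.

For 146 counted pairs from 120 reactions of the class, a pair's difference changes by a median of 0.9 kcal/mol, against 0.7 kcal/mol for a reaction energy alone, both as sizes; in eight pairs out of ten the change is 1.9 kcal/mol or less; 95 pairs can be ranked in the gas phase, and in the conductor-like model of acetonitrile the ranking is unchanged in 87, reversed in none and lost, as too close, in 8; this pair was itself counted for the class.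

On a further pair from this class, estimate the difference in the conductor-like model of acetonitrile by the one in the gas phase; eight times out of ten the two lie within 1.9 kcal/mol; in 87 of the 95 ranked pairs the lower member stays the same; single reaction energies are shifted no more than differences in this class: 0.7 kcal/mol against 0.9 kcal/mol in the median; the accuracy of the continuum model is not what these counts test.

Carried over unchanged, this pair's difference would be off by 1.9 kcal/mol, within the 1.9 kcal/mol allowed; the 3-cyanophenyl member stays the lower member, in the gas phase and in the conductor-like model of acetonitrile.

How often such an estimate holds was counted on some computed cases of the class; for further cases it may hold less often.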